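`[CH2:3]=[NH+:5][CH2-:9].CC(C)O[CH:8]=[C:6](C)C`

The bonds we have to make are C3-C6 and C9-C8, and the step on the board is `[CH2:3]=[NH+:5][CH2-:9].CC(C)O[CH:8]=[C:6](C)C>>CC(C)O[C@@H:8]1[CH2:9][NH:5][CH2:3][C:6]1(C)C`. The step drawn here, read from left to right, is a 1,3-dipolar cycloaddition of an azomethine ylide to an alkene.

Let us read the drawing slowly, atom by atom. On the left, `[CH2:3]=[NH+:5][CH2-:9]` has a double bond between C3 and N5, a positive charge on N5 and a negative charge on C9. C3 and C9 are the two carbon ends of the dipole, and N5 is its middle atom. In `CC(C)O[CH:8]=[C:6](C)C` the double bond joins C8, which bears a hydrogen and the isopropoxy group, to C6, which bears two methyl groups. The labels pair the ends: C3 goes to C6, and C9 goes to C8. C3-N5 drops to a single bond in the drawing, and C6-C8 drops to a single bond too. The ring in `CC(C)O[C@@H:8]1[CH2:9][NH:5][CH2:3][C:6]1(C)C` has five atoms, namely N5, C3, C6, C8 and C9, and the molecule carries no formal charge. N5 keeps its hydrogen, C6 keeps both methyl groups as a ring carbon, and C8 keeps the isopropoxy group. The transition state on this path is exo, with the isopropoxy group as the reference group, and the reacting atoms form a ring of five atoms there.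

Now for the path itself. As a convention, energies are given in electronic energy at B3LYP-D3(BJ)/def2-SVP in the gas phase and a barrier is counted from the complex of the two partners, unless something else is named. In the same way, bond orders are Wiberg bond orders in the IAO basis.

Look at the gap between C3 and C6 and the gap between C9 and C8: once 24% of the stretch of the path in which the bonds change lies behind, the electronic energy at B3LYP-D3(BJ)/def2-SVP in the gas phase has come to 6.5 kcal/mol above the complex of the two partners; C3-C6 measures 2.48 Å (bond order 0.17), C9-C8 measures 2.62 Å (0.16).

Where does the transition state lie? 33% of the stretch of the path in which the bonds change lies before the transition state.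

How high is that saddle point? The calculation gives a 7.2 kcal/mol barrier above the complex of the two partners, in electronic energy at B3LYP-D3(BJ)/def2-SVP in the gas phase. Beside it stands an 8.6 kcal/mol barrier above the complex of the two partners, in electronic energy at ωB97M-V/def2-TZVP//B3LYP-D3(BJ)/def2-SVP in the gas phase.

How far have the two forming bonds come at the transition state? At the transition state the two forming bonds stand, on average, at 26% of their change in bond order; under 40% counts as early and over 60% as late, so it is early; the per cent of the stretch measures something else, the place on the way. The path has a single stage.

We go on along the path and look again at C3 with C6 and C9 with C8: once 48% of the stretch of the path in which the bonds change lies behind, the electronic energy at B3LYP-D3(BJ)/def2-SVP in the gas phase has come to 4.1 kcal/mol above the complex of the two partners; C3-C6 measures 2.16 Å (bond order 0.49), C9-C8 measures 2.37 Å (0.44).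

From the point at 48% of that stretch the energy has 59.6 kcal/mol yet to fall to the minimum at the product end of the path. The computed step has a -55.5 kcal/mol reaction energy between the minima at the two ends of the path, in electronic energy at B3LYP-D3(BJ)/def2-SVP in the gas phase. For steps of this kind the more reliable ωB97M-V/def2-TZVP puts the reaction energy about 9 kcal/mol lower than B3LYP-D3(BJ)/def2-SVP does, which would make it about -64 kcal/mol for this step.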